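Which bonds have to be made and broken in `C[S@@H+:9][Si-:8](C1CC1)C1CC1>>C[S:9][SiH:8](C1CC1)C1CC1`? Si8-H9 has to be made, and S9-H9 has to be broken. As drawn, from left to right, this step is a shift of a hydrogen from sulfur to silicon in the Lewis adduct of a silylene with a single thiol molecule, the second half of the insertion into the S-H bond, computed in the gas phase. What do you see at the reacting atoms of the reactant, `C[SH+:9][Si-:8](C1CC1)C1CC1`? S9 has three neighbours, a methyl group, H9 and Si8, and it carries the formal positive charge. Si8 bears two cyclopropyl groups and S9, and it carries the formal negative charge. Each cyclopropyl group is a three-membered carbon ring, joined to Si8 through one ring carbon. Where does H9 end up? Look at the product, `C[S:9][SiH:8](C1CC1)C1CC1`. The new Si8-H9 bond gives silicon four substituents, and S9 is left with its methyl group and Si8 alone. Which formal charges remain in the product? None: S9 and Si8 are both drawn neutral. In the steps of this class one molecule passes through the saddle point; either barrier is a height above the reactant at its lowest located minimum; energies, harmonic frequencies and geometries are from B3LYP-D3(BJ)/def2-SVP, the gas ideal, 1 atm, 298.15 K. Three terms lead from the electronic barrier to the free energy of activation: zero-point energy, thermal enthalpy, and minus the temperature times the entropy, each as a change. -1.3 kcal/mol: that is the correction of this step, whose barrier is 12.1 kcal/mol in electronic energy and 10.8 kcal/mol in free energy. 141 steps counted for the class: a median correction of -2.2 kcal/mol, four in five between -2.8 kcal/mol and -1.7 kcal/mol; this step's correction lies over that range. An estimate for a further step of the class: its electronic barrier with 2.2 kcal/mol taken off, give or take 0.6 kcal/mol; at least four counted steps in five bear that out. For this step the median correction gives 9.9 kcal/mol, the computed barrier 10.8 kcal/mol: a gap of 0.9 kcal/mol, outside the margin.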